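What is the barrier of the step below, and which numbers can correctly carry that name?

In `CC[C@H]1[C@H](C=O)[C@@H:1]2[C:5](=O)[O:7][C@H:3]1[CH:6]=[CH:2]2>>O=[C:5]=[O:7].CC[C@H]1[C@H](C=O)[CH:1]=[CH:2][CH:6]=[CH:3]1`, the bonds that have to break are C1-C5 and C3-O7, and no bond forms between atoms that were apart. C5 and O7 leave the bridge as one molecule, with O7-C5 gaining double-bond character. C1-C2 rises to a double bond, C6-C3 rises to a double bond and C2-C6 drops to a single bond. The ring carbon bearing the ethyl group is bonded to C3, and the ring carbon bearing the formyl group is bonded to C1; neither substituent is among the reacting atoms.

The step drawn here, read from left to right, is a retro-Diels-Alder loss of carbon dioxide from the bicyclic adduct of a 2-pyrone and an alkene.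

Three questions are open. How high is the saddle point above the reactant? How does that height move from one kind of energy to the next? From which point is it counted?

To answer, the level is ωB97M-V/def2-TZVP//B3LYP-D3(BJ)/def2-SVP in the gas phase, the energies are given in electronic energy and a barrier is counted from the reactant at its lowest located minimum, unless something else is named. The saddle point stands at a barrier of 38.3 kcal/mol at ωB97M-V/def2-TZVP//B3LYP-D3(BJ)/def2-SVP in the gas phase, in electronic energy, above the reactant at its lowest located minimum. Vibrational corrections enter next, and the step then has a barrier of 35.8 kcal/mol at ωB97M-V/def2-TZVP//B3LYP-D3(BJ)/def2-SVP in the gas phase, in electronic energy with zero-point energy, above the reactant at its lowest located minimum. The thermal correction comes next, with a barrier of 36.2 kcal/mol at ωB97M-V/def2-TZVP//B3LYP-D3(BJ)/def2-SVP in the gas phase, in enthalpy, above the reactant at its lowest located minimum.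

The free energy of activation is the difference in Gibbs free energy between the transition state and the reactant at a stated temperature and standard state, the quantity that enters the rate constant of transition state theory.

The plain harmonic treatment yields a barrier of 35.4 kcal/mol at ωB97M-V/def2-TZVP//B3LYP-D3(BJ)/def2-SVP in the gas phase, in free energy (harmonic, 1 atm), above the reactant at its lowest located minimum. Seen as a shift, at B3LYP-D3(BJ)/def2-SVP in the gas phase, free energy (harmonic, 1 atm) in place of electronic energy lowers the barrier, counted from the reactant at its lowest located minimum, by 2.9 kcal/mol. The low modes are then handled differently, which leaves a barrier of 35.4 kcal/mol at ωB97M-V/def2-TZVP//B3LYP-D3(BJ)/def2-SVP in the gas phase, in free energy (low modes after Grimme, 1 atm), above the reactant at its lowest located minimum. A change of standard state brings a barrier of 35.4 kcal/mol at ωB97M-V/def2-TZVP//B3LYP-D3(BJ)/def2-SVP in the gas phase, in free energy (harmonic, 1 M), above the reactant at its lowest located minimum. Both changes applied at once yield a barrier of 35.4 kcal/mol at ωB97M-V/def2-TZVP//B3LYP-D3(BJ)/def2-SVP in the gas phase, in free energy (low modes after Grimme, 1 M), above the reactant at its lowest located minimum.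

Last comes the zero of the count. A single molecule enters the step. The minimum at the reactant end of the path is a starting point of its own, and from there the saddle point shows a barrier of 38.3 kcal/mol at ωB97M-V/def2-TZVP//B3LYP-D3(BJ)/def2-SVP in the gas phase, in electronic energy, above the minimum at the reactant end of the path.

The path leads to carbon dioxide, `O=C=O`, and to the ring with two carbon-carbon double bonds, `CC[C@@H]1C=CC=C[C@H]1C=O`. The step has a -4.4 kcal/mol reaction energy at ωB97M-V/def2-TZVP//B3LYP-D3(BJ)/def2-SVP in the gas phase, in electronic energy, between the minima at the two ends of the path. The path also carries a -7.7 kcal/mol reaction energy at B3LYP-D3(BJ)/def2-SVP in the gas phase, in electronic energy, between the minima at the two ends of the path.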